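`C[C:4]#[CH:3].FC(F)[S:7][OH:6]`

A methyl group sits on C4 of the triple bond in propyne, `C[C:4]#[CH:3]`, and a single hydrogen on the terminal carbon C3. The second molecule, `FC(F)[S:7][OH:6]`, is difluoromethanesulfenic acid: a difluoromethyl group sits on S7, and S7 is joined to O6, which bears H6. As the O6-H6 bond breaks, H6 passes to the internal alkyne carbon, where the C4-H6 bond forms. At the terminal alkyne carbon, the C3-S7 bond forms in the same step. The triple bond between C4 and C3 becomes a double bond, and the single bond between S7 and O6 becomes a double bond as drawn. The product, `C/[CH:4]=[CH:3]/[S@@:7](C(F)F)=[O:6]`, is a vinyl sulfoxide: O6 now stands on S7 as the sulfoxide oxygen with no hydrogen, S7 is a stereogenic centre, and the new double bond is drawn in the (E) form.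

For this reaction's class there is a card (a summary in numbers, counted over reactions of one class), made from 43 reactions that we computed ourselves; as drawn, each is a syn addition of a sulfenic acid to an alkyne over five centres, giving the vinyl sulfoxide; these reactions all pair a terminal alkyne with methanesulfenic acid or another sulfenic acid; where a reaction has more than one path, the card counts the one that forms the new stereogenic double bond in the (E) form. From member to member of the card the group on the triple bond and the group on the sulfur of a sulfenic acid change; as drawn they differ in nothing else. At ωB97M-V/def2-TZVP//B3LYP-D3(BJ)/def2-SVP in the gas phase, all energies are electronic; a barrier counts from the separated molecules. On the card the middle eight tenths of the barriers run from 9.9 kcal/mol to 17.8 kcal/mol, around a median of 14.5 kcal/mol. For a member left out, the estimate by the others' median lies 2.6 kcal/mol from its calculated barrier on the mean; it comes within two kcal/mol for 42% of the members. For this reaction the estimate, the median of the other members, is 14.5 kcal/mol. 18.8 kcal/mol is the barrier from this reaction's own calculation. Held against the range that eight in ten of the card's barriers fill, this barrier lies over its upper end. The estimate came out 4.3 kcal/mol too low, a miss larger than the card's mean error of 2.6 kcal/mol. At the saddle point, in eight of ten of the card's reactions C4-H6 measures between 1.41 Å and 1.57 Å; the card's estimate is 1.49 Å, the calculated length 1.41 Å; in eight of ten of the card's reactions C3-S7 measures between 2.28 Å and 2.38 Å; the card's estimate is 2.33 Å, the calculated length 2.37 Å; in eight of ten of the card's reactions O6-H6 measures between 1.09 Å and 1.19 Å; the card's estimate is 1.14 Å, the calculated length 1.19 Å.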